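`CC[N+:9](=[CH2:3])[O-:1].O=[N+]([O-])[C:7]1=[CH:2]CCC1`

What does a nitro group on C7 do to this cycloaddition, compared with a difluoromethyl group in the same place?

Let us begin with what the drawing tells us. The nitro member is `CC[N+:9](=[CH2:3])[O-:1].O=[N+]([O-])[C:7]1=[CH:2]CCC1>>CC[N:9]1[CH2:3][C@@H:2]2CCC[C@:7]2([N+](=O)[O-])[O:1]1`, and the difluoromethyl member is `CC[N+:9](=[CH2:3])[O-:1].FC(F)[C:7]1=[CH:2]CCC1>>CC[N:9]1[CH2:3][C@@H:2]2CCC[C@:7]2(C(F)F)[O:1]1`. The nitrone `[CH2:3]=[N+:9]([O-:1])CC` is the same in both, with an ethyl group on N9, and its two reacting ends are C3 and O1. In the cyclopentene partner, C2 carries one hydrogen, while C7 carries the group that varies. That group sits directly on an atom that gains a bond, and C2 stands right next to it. Two new bonds are drawn: C3-C2 forms and O1-C7 forms. The product has a new five-membered ring that holds N9.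

Before any calculation, what would a chemist think? The forecaster reasoned that the nitrone would attack through its carbon end and that the reaction should speed up as the alkene grows poorer in electrons. The forecaster argued that a nitro group conjugated with the double bond would strongly lower the alkene's empty orbital and make C2 strongly electrophilic. The forecaster expected the difluoromethyl group to activate the alkene much more weakly without that conjugation. Conjugation in the nitro reactant and oxygen landing on the nitro-bearing carbon should take back part of the benefit. Even so the forecaster expected the nitro member to have the lower barrier and guessed a definite gap between the two.

Unless something else is named, an energy here is an electronic energy at ωB97M-V/def2-TZVP on geometries from B3LYP-D3(BJ)/def2-SVP in the gas phase and a barrier is counted from the separated molecules. On the two barriers, the blind forecast that the nitro member would have the lower barrier holds: the barrier in electronic energy above the separated molecules at ωB97M-V/def2-TZVP//B3LYP-D3(BJ)/def2-SVP in the gas phase for the nitro member, 9.5 kcal/mol, is lower than that for the difluoromethyl member, 12.2 kcal/mol. The blind forecast of 3.0 kcal/mol for the gap by which the nitro member would lie below the other, both barriers taken in electronic energy above the separated molecules at ωB97M-V/def2-TZVP//B3LYP-D3(BJ)/def2-SVP in the gas phase, came out 0.3 kcal/mol too large, which counts as a hit. In the calculation, the barrier in electronic energy above the separated molecules at ωB97M-V/def2-TZVP//B3LYP-D3(BJ)/def2-SVP in the gas phase of the nitro member lies 2.7 kcal/mol below that of the difluoromethyl member.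

Now look at each transition state, one atom at a time. Charges are IAO charges and bond orders are Wiberg bond orders in the IAO basis, at B3LYP-D3(BJ)/def2-SVP. Start with O1-C7, the new bond on the atom that carries the group. At its carbon end, the charge on C7 at the transition state of the difluoromethyl member, 0.03 e, is more negative than that at the transition state of the nitro member, 0.07 e. At its oxygen end, the charge on O1 at the transition state of the nitro member, -0.42 e, is more positive than that at the transition state of the difluoromethyl member, -0.46 e. The bond at the neighbouring atom is C3-C2, and at C2 the charge on C2 at the transition state of the nitro member, -0.14 e, is more positive than that at the transition state of the difluoromethyl member, -0.17 e. Within the nitro member, C3-C2 is further along than O1-C7 at the transition state of the nitro member. How evenly the two bonds change comes next: the synchronicity at the transition state of the difluoromethyl member, 0.86, is larger than that at the transition state of the nitro member, 0.65. The two members are about the same in the mean share of their change in bond order that the two forming bonds have made and the charge on C3, all at the transition state. The transition state is early in both members.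

At the end of the step, the reaction energy in electronic energy between the separate, relaxed molecules of the two sides at ωB97M-V/def2-TZVP//B3LYP-D3(BJ)/def2-SVP in the gas phase for the nitro member, -41.4 kcal/mol, is lower than that for the difluoromethyl member, -39.1 kcal/mol. One pair of barriers remains for you to compare: the barrier in electronic energy above the separated molecules at B3LYP-D3(BJ)/def2-SVP in the gas phase for the difluoromethyl member, 4.9 kcal/mol, is higher than that for the nitro member, 2.0 kcal/mol.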